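Let us put on the board what the forecaster could see, and what not. It had the two drawn structures, `C=[C:6]([N:1]=[C:4]=O)[CH:5](C)O` on the left and `C=[C:6]=[N:1][C:4](=O)[CH:5](C)O` on the right, the list of bonds that change, and the method. It had no geometry and no energy of any kind.

We read the drawing ourselves. C5 is the carbon that carries the hydroxyl group and a methyl group. In the reactant it is joined to C6, the carbon of the alkene that also bears N1. N1 is joined to C4, and C4 carries the oxygen at the end of the chain. On the way to the product C5-C6 breaks and C5-C4 forms. C5 thus moves from one end of the C6, N1, C4 chain to the other. The reacting atoms C5, C6, N1 and C4 form a ring of four atoms at the transition state. On the product side C6 stands between two double bonds, and C4 is a carbonyl carbon bound to both N1 and C5.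

Now the reasoning from the drawing alone. The forecaster pictured C5 partly bonded to both C6 and C4 at once. It reasoned that the migrating carbon has one sigma bond to share between two partners, and that the four-centre arrangement would give poor orbital overlap. In the forecaster's view neither the hydroxyl group nor the methyl group on C5 would stabilise a developing cation or radical there enough to compensate. A costly shift was therefore expected. The forecaster judged the reactant to be the stabler of the two ends, and it inferred that the transition state should lie toward the product. The forming bond should then already be fairly short, and the breaking bond was expected to be stretched somewhat beyond it.

We turn to the calculation, geometry before energy. The optimised saddle point has a single imaginary frequency of 738i cm-1, and the path has a single stage. Our first question is how close C5 has come to its new partner, and the structure shows C5-C4 at 2.02 Å at the transition state. The forecast of 2.05 Å for C5-C4 was 0.03 Å too long, which counts as a hit. For scale, the finished bond has C5-C4 at 1.53 Å at the product end of the path.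

Next we ask about the bond that C5 is leaving. It starts with C5-C6 at 1.52 Å at the reactant end of the path, and the saddle point has C5-C6 at 2.25 Å at the transition state. On that distance: the forecast of 2.15 Å for C5-C6 was 0.10 Å too short, which counts as a hit.

Lengths are one measure, and bond orders are another. A word on the bookkeeping: the bond orders are of Wiberg's kind, in the IAO basis and the charges are IAO charges, at B3LYP-D3(BJ)/def2-SVP. By that measure we find a C5-C4 bond order of 0.42 at the transition state and a C5-C6 bond order of 0.25. Counted as progress, C5-C4 stands at 44% of its change in bond order, while C5-C6 stands at 76% of its change in bond order. The two bonds along the chain through N1 show a C6-N1 bond order of 1.32 and an N1-C4 bond order of 1.34. Across the pair that forms and breaks, the two forming and breaking bonds have made 60% of their change in bond order on average. As to where that places the saddle point on the path, the blind forecast that the transition state would be late does not hold: the saddle point is central.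

What remains on the board is the height. Here is the convention for our energies: the level is M06-2X/def2-TZVP//B3LYP-D3(BJ)/def2-SVP in the gas phase and the energies are given in electronic energy, unless something else is named; a barrier is counted from the minimum at the reactant end of the path. Between the two ends the calculation gives a 20.7 kcal/mol reaction energy in electronic energy between the minima at the two ends of the path at M06-2X/def2-TZVP//B3LYP-D3(BJ)/def2-SVP in the gas phase. We also have the climb from two other functionals. One of them yields a 94.4 kcal/mol barrier in electronic energy above the minimum at the reactant end of the path at B3LYP-D3(BJ)/def2-SVP in the gas phase. The other yields a 93.9 kcal/mol barrier in electronic energy above the minimum at the reactant end of the path at ωB97M-V/def2-TZVP//B3LYP-D3(BJ)/def2-SVP in the gas phase. At our reference level the shift of C5 costs a 94.3 kcal/mol barrier in electronic energy above the minimum at the reactant end of the path at M06-2X/def2-TZVP//B3LYP-D3(BJ)/def2-SVP in the gas phase. The blind forecast of 50.0 kcal/mol for the barrier in electronic energy above the minimum at the reactant end of the path at M06-2X/def2-TZVP//B3LYP-D3(BJ)/def2-SVP in the gas phase was 44.3 kcal/mol too low.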